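`N#CC[N:8]=[N+:6]=[N-:7].COC[CH:5]=[C:2](C)C`

The ring in which the bonds change has five atoms: N8, N6 and N7 of the azide chain and C5 and C2 of the double bond, as `N#CC[N:8]=[N+:6]=[N-:7].COC[CH:5]=[C:2](C)C>>COC[C@H:5]1[N:8](CC#N)[N:6]=[N:7][C:2]1(C)C` draws them. N8-C5 forms and N7-C2 forms, and these two new bonds close the ring. C5-C2 drops to a single bond, and N8-N6 drops to a single bond.

What has been changed? The azide `N#CC[N:8]=[N+:6]=[N-:7]` stays as it is, with its cyanomethyl group on N8. The second reaction, `N#CC[N:8]=[N+:6]=[N-:7].CCOC(=O)[CH:5]=[C:2](C)C>>CCOC(=O)[C@H:5]1[N:8](CC#N)[N:6]=[N:7][C:2]1(C)C`, differs in the other partner: `COC[CH:5]=[C:2](C)C` is replaced by `CCOC(=O)[CH:5]=[C:2](C)C`. An ethoxycarbonyl group stands on C5 where the methoxymethyl group stood. C5 is itself one of the ring atoms, and it takes on the new bond N8-C5. C2, at the other end of the double bond, carries its two methyl groups in both members.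

A careful reader wants three things settled before accepting any account of this swap. How much does it alter the barrier? What differs at the transition state, at C5 or elsewhere? And what goes along with the barrier, if anything does?

The energies need a frame. Unless something else is named, an energy here is an electronic energy at ωB97M-V/def2-TZVP on geometries from B3LYP-D3(BJ)/def2-SVP in the gas phase and a barrier is counted from the separated molecules. In the calculation, from the methoxymethyl member to the ethoxycarbonyl member the barrier in electronic energy above the separated molecules at ωB97M-V/def2-TZVP//B3LYP-D3(BJ)/def2-SVP in the gas phase goes up by 5.2 kcal/mol, from 14.7 kcal/mol to 19.9 kcal/mol. A sceptic wants a second reading of the pair: the barrier in electronic energy above the separated molecules at B3LYP-D3(BJ)/def2-SVP in the gas phase for the methoxymethyl member, 7.4 kcal/mol, is lower than that for the ethoxycarbonyl member, 13.9 kcal/mol.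

Next come the two transition states, each taken on its own terms, and the terms need defining: by bond order is meant the Wiberg bond order in the IAO basis, by charge the IAO charge, at B3LYP-D3(BJ)/def2-SVP. How far have the forming bonds come? Computed side by side, the mean share of their change in bond order that the two forming bonds have made at the transition state of the ethoxycarbonyl member, 38%, is larger than that at the transition state of the methoxymethyl member, 32%, and the transition state is early in both members. Which quantities can be set aside? The two members are about the same in the charge on N7 and the synchronicity, all at the transition state. Where does each step end? Computed for the product rings, the reaction energy in electronic energy between the separate, relaxed molecules of the two sides at ωB97M-V/def2-TZVP//B3LYP-D3(BJ)/def2-SVP in the gas phase for the ethoxycarbonyl member, -33.8 kcal/mol, is higher than that for the methoxymethyl member, -38.0 kcal/mol.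

That leaves the charges on the ring atoms. The changed group stands on C5, and the charge there is the next thing to check. The charge on C5 at the transition state of the methoxymethyl member, -0.10 e, is more positive than that at the transition state of the ethoxycarbonyl member, -0.17 e. N8 is the atom that meets C5 in the new bond, and it has to be read as well. The charge on N8 at the transition state of the methoxymethyl member, -0.22 e, is more negative than that at the transition state of the ethoxycarbonyl member, -0.19 e. What remains is C2, the atom that meets N7. The charge on C2 at the transition state of the methoxymethyl member, 0.03 e, is more negative than that at the transition state of the ethoxycarbonyl member, 0.07 e.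

Does the barrier go along with the charge on C2 in this pair?

In this pair the lower barrier in electronic energy above the separated molecules at ωB97M-V/def2-TZVP//B3LYP-D3(BJ)/def2-SVP in the gas phase goes with the less positive charge on C2 at the transition state.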